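In `C/[N:7]=[C:1](\C)[CH-:6][N+:3]#[C:4]c1cccc([N+](=O)[O-])c1>>C[n:7]1[c:1](C)[cH:6][n:3][c:4]1-c1cccc([N+](=O)[O-])c1`, the one bond to be made is C4-N7, between the two ends of the open chain.

The step drawn here, read from left to right, is a ring closure of a C-imidoyl nitrile ylide to an imidazole.

The reactant is an open chain running N7, C1, C6, N3, C4, and each of these five atoms has its own setting as drawn. N7 carries a methyl group and is joined to C1 by a double bond. C1 carries another methyl group and is joined to C6 by a single bond. C6 bears one hydrogen and the formal negative charge, and it is joined by a single bond to N3, which bears the formal positive charge. N3 is joined to C4 by a triple bond, and C4 bears a phenyl ring with a nitro group in the meta position.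

The product is an imidazole, a five-membered ring whose atoms carry no formal charge. As drawn, no bond is broken in this step; the new bond C4-N7 closes the ring, and the other changes are changes of bond multiplicity, read from the Kekulé form of the product. C1-N7 drops to a single bond. C6-C1 rises to a double bond. C4-N3 is triple in the reactant and double in the product. C4 has two partners in the reactant, N3 and the phenyl ring, and three in the product, with N7 as the new one. N7 has two partners in the reactant, C1 and its methyl group, and three in the product, with C4 as the new one.

By reaction energy is meant the difference between the reactant and the product, each at its lowest located minimum; the geometries come from B3LYP-D3(BJ)/def2-SVP and stay the same at both levels; all energies are electronic energies in the gas phase. This step's reaction energy is -60.0 kcal/mol at B3LYP/def2-SVP and -62.1 kcal/mol at B3LYP-D3(BJ)/def2-SVP: the reaction energy shifts by -2.1 kcal/mol. For this class (43 counted steps), shifts run from -2.8 kcal/mol to -0.8 kcal/mol in eight cases of ten, with a median of -2.1 kcal/mol; this step, one of those counted, lies inside that span. As to a further step of the class, its reaction energy at B3LYP/def2-SVP less 2.1 kcal/mol stands for the one at B3LYP-D3(BJ)/def2-SVP; 1.3 kcal/mol is the margin (how far that span reaches from its median); the margin is on the shift between the two levels alone, not on how accurate either level is. On this step -60.0 kcal/mol less 2.1 kcal/mol gives -62.1 kcal/mol, which is the value computed at B3LYP-D3(BJ)/def2-SVP to the tenth.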